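Notes to self on a bare dipole meeting an aryl alkyne. Start with what sits where. In `[CH:5]#[N+:1][NH-:2]` C5 carries one hydrogen and N2 carries one hydrogen, with N1 between them; N1 bears the formal plus charge and N2 the formal minus charge, so the two ends of this partner hold nothing besides those hydrogens. In `COc1cccc([C:3]#[CH:8])c1` the alkyne end C3 holds the aryl ring, which has a methoxy group meta to that position, and the other end, C8, holds a hydrogen.

The step as drawn: `[CH:5]#[N+:1][NH-:2].COc1cccc([C:3]#[CH:8])c1>>COc1cccc(-[c:3]2[nH:2][n:1][cH:5][cH:8]2)c1`

The step drawn here, read from left to right, is a 1,3-dipolar cycloaddition of a nitrile imine to an alkyne.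

Reading the two sides against each other, C5-C8 forms and N2-C3 forms. The product is a five-membered ring of C3, N2, N1, C5 and C8, with hydrogens on N2, C5 and C8 and the aryl group on C3, right next to N2. The drawn triple bonds C5-N1 and C8-C3 are both ring bonds in the product.

The saddle point and the minima on both sides were optimised at B3LYP-D3(BJ)/def2-SVP. Every other level below is a single point on those same geometries, which makes four levels in all, and each number belongs to its level. At the saddle point the reacting atoms form a ring of five atoms. How high does that saddle point stand above the separated partners? What barrier does each of the other levels give? What separates the two sides in energy? And how far apart do the numbers lie from level to level?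

The setting, unless another is named: electronic energy, B3LYP-D3(BJ)/def2-SVP, the gas phase, with a barrier measured from the separated molecules. The step faces a barrier that comes to 5.5 kcal/mol in electronic energy above the separated molecules at B3LYP-D3(BJ)/def2-SVP in the gas phase. Keeping the basis set, the next single point has a barrier that comes to 4.8 kcal/mol in electronic energy above the separated molecules at PBE0-D3(BJ)/def2-SVP//B3LYP-D3(BJ)/def2-SVP in the gas phase. The other basis set enters with the third level, which has a barrier that comes to 8.7 kcal/mol in electronic energy above the separated molecules at ωB97M-V/def2-TZVP//B3LYP-D3(BJ)/def2-SVP in the gas phase. A last single point on that same basis set comes with a barrier that comes to 10.5 kcal/mol in electronic energy above the separated molecules at ωB97X-D/def2-TZVP//B3LYP-D3(BJ)/def2-SVP in the gas phase.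

Now the product side. The step comes with a reaction energy that comes to -110.6 kcal/mol in electronic energy between the separate, relaxed molecules of the two sides at B3LYP-D3(BJ)/def2-SVP in the gas phase. The single point on the same basis set has a reaction energy that comes to -121.7 kcal/mol in electronic energy between the separate, relaxed molecules of the two sides at PBE0-D3(BJ)/def2-SVP//B3LYP-D3(BJ)/def2-SVP in the gas phase. For the third level the step carries a reaction energy that comes to -111.7 kcal/mol in electronic energy between the separate, relaxed molecules of the two sides at ωB97M-V/def2-TZVP//B3LYP-D3(BJ)/def2-SVP in the gas phase. The fourth has a reaction energy that comes to -111.2 kcal/mol in electronic energy between the separate, relaxed molecules of the two sides at ωB97X-D/def2-TZVP//B3LYP-D3(BJ)/def2-SVP in the gas phase.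

Back to the barrier, level against the geometry's own, in the same order as before. For the single point on the same basis set, from B3LYP-D3(BJ)/def2-SVP to PBE0-D3(BJ)/def2-SVP//B3LYP-D3(BJ)/def2-SVP the barrier, counted from the separated molecules, moves by 0.7 kcal/mol: the two values count as about the same; both barriers are in electronic energy in the gas phase. For the third level, from B3LYP-D3(BJ)/def2-SVP to ωB97M-V/def2-TZVP//B3LYP-D3(BJ)/def2-SVP the barrier, counted from the separated molecules, rises by 3.2 kcal/mol; both barriers are in electronic energy in the gas phase. For the fourth, from B3LYP-D3(BJ)/def2-SVP to ωB97X-D/def2-TZVP//B3LYP-D3(BJ)/def2-SVP the barrier, counted from the separated molecules, rises by 5.0 kcal/mol; both barriers are in electronic energy in the gas phase.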